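I start with what is drawn: `[BH3-:1][NH3+:6].C[C:3](CC1CCC1)=[O:4]>>[BH2:1][NH2:6].C[C@@H:3](CC1CCC1)[OH:4]`. B1 carries H1 and is bonded to N6, which carries H6. B1 bears a formal negative charge and N6 a formal positive one. On the other molecule, C3 is double-bonded to O4. Next to C3 sit a methyl group and a cyclobutylmethyl group. Now the bonds. H6-O4 forms. H1-C3 forms. H6-N6 breaks. B1-H1 breaks. C3-O4 drops to a single bond.

As drawn, from left to right, this step is a transfer of two hydrogens from an amine borane to a carbonyl group.

What would one expect from this? The forecaster reasoned that H1 was hydride-like and H6 proton-like. It expected the carbonyl group to offer an electrophilic carbon and a basic oxygen. It thought that charge separation would be relieved rather than created. The forecaster concluded that these complementary charges would keep the barrier below that of a purely hydrocarbon hydrogen transfer.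

The overall balance comes next. The forecaster reasoned that losing the carbon-oxygen double bond for new bonds to hydrogen would be strongly favorable. It expected the boron-nitrogen product to gain a pi interaction. It assumed that the dative bond of the donor would be lost. The net balance should still be downhill.

Now I fix my convention. Unless something else is named, an energy here is an electronic energy at ωB97M-V/def2-TZVP on geometries from B3LYP-D3(BJ)/def2-SVP in the gas phase, and a barrier is counted from the separated molecules.

I take the bare saddle point first. The calculation gives a barrier in electronic energy above the separated molecules at ωB97M-V/def2-TZVP//B3LYP-D3(BJ)/def2-SVP in the gas phase that comes to 7.0 kcal/mol.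

The blind forecast of 23.0 kcal/mol for the barrier in electronic energy above the separated molecules at ωB97M-V/def2-TZVP//B3LYP-D3(BJ)/def2-SVP in the gas phase lies 16.0 kcal/mol over the calculated value.

Next I walk through the kinds of energy. Zero-point energy is the vibrational energy that a molecule keeps even at absolute zero. With that term in, I have a barrier in electronic energy with zero-point energy above the separated molecules at ωB97M-V/def2-TZVP//B3LYP-D3(BJ)/def2-SVP in the gas phase that comes to 6.4 kcal/mol.

Enthalpy is my next stop. I write down a barrier in enthalpy above the separated molecules at ωB97M-V/def2-TZVP//B3LYP-D3(BJ)/def2-SVP in the gas phase that comes to 5.2 kcal/mol.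

Then harmonic free energy. Here I get a barrier in free energy (harmonic, 1 atm) above the separated molecules at ωB97M-V/def2-TZVP//B3LYP-D3(BJ)/def2-SVP in the gas phase that comes to 18.3 kcal/mol. Going from electronic energy to free energy (harmonic, 1 atm) at B3LYP-D3(BJ)/def2-SVP in the gas phase raises the barrier, counted from the separated molecules, by 11.3 kcal/mol.

Now the low modes. I note a barrier in free energy (low modes after Grimme, 1 atm) above the separated molecules at ωB97M-V/def2-TZVP//B3LYP-D3(BJ)/def2-SVP in the gas phase that comes to 18.6 kcal/mol.

Last comes the standard state, harmonic modes first. That leaves a barrier in free energy (harmonic, 1 M) above the separated molecules at ωB97M-V/def2-TZVP//B3LYP-D3(BJ)/def2-SVP in the gas phase that comes to 16.4 kcal/mol. With the low modes treated as well, I reach a barrier in free energy (low modes after Grimme, 1 M) above the separated molecules at ωB97M-V/def2-TZVP//B3LYP-D3(BJ)/def2-SVP in the gas phase that comes to 16.7 kcal/mol.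

Where does the step lead? For the two sides as a whole, the calculation lands on a reaction energy in electronic energy between the separate, relaxed molecules of the two sides at ωB97M-V/def2-TZVP//B3LYP-D3(BJ)/def2-SVP in the gas phase that comes to -18.7 kcal/mol.

The blind forecast of -15.0 kcal/mol for the reaction energy in electronic energy between the separate, relaxed molecules of the two sides at ωB97M-V/def2-TZVP//B3LYP-D3(BJ)/def2-SVP in the gas phase lies 3.7 kcal/mol over the calculated value.

I turn to the two ends of the path. That stretch carries a reaction energy in electronic energy between the minima at the two ends of the path at ωB97M-V/def2-TZVP//B3LYP-D3(BJ)/def2-SVP in the gas phase that comes to -14.4 kcal/mol. I close it with a reaction energy in electronic energy between the minima at the two ends of the path at B3LYP-D3(BJ)/def2-SVP in the gas phase that comes to -13.3 kcal/mol.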